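`O=[C:8]([CH:4]=[N+:6]=[N-:3])[CH2:7]C1OCCO1>>[N:3]#[N:6].O=[C:8]=[CH:4][CH2:7]C1OCCO1`

`CCC[CH2:7][C:8](=O)[CH:4]=[N+:6]=[N-:3]>>CCC[CH2:7][CH:4]=[C:8]=O.[N:6]#[N:3]`

The two reactions shown share their class: either one, taken from left to right as drawn, is a Wolff rearrangement.

One thing separates the two structures: the group on C7, a 1,3-dioxolan-2-yl ring in the 1,3-dioxolan-2-yl member and a straight propyl chain in the propyl member. The left-hand side of each reaction holds a single molecule, a diazo ketone. Its carbonyl carbon C8 is bonded to C7 and to C4, and C4 carries the diazo unit of N6 and N3. The right-hand side holds two molecules, a ketene and dinitrogen. The same bonds change in both members. C7-C8 and C4-N6 are gone, and C7-C4 is new. C8-C4, a single bond on the left, is a double bond on the right, and N6-N3, drawn double on the left, is the triple bond of dinitrogen. The five-membered ring of the 1,3-dioxolan-2-yl member is attached through its carbon between the two oxygens, and the propyl chain through its end carbon. On both sides, each group sits directly on C7, an atom whose bonds change. On the left C7 is next to C8, and on the right it is next to C4.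

Structures are not part of the comparison: reactants and products are those of B3LYP-D3(BJ)/def2-SVP, and so are the harmonic frequencies; lower means further towards the negative; at 1.0 kcal/mol or less apart, two reaction energies are too close to call; either member's reaction energy is a difference between the separate, relaxed molecules of the two sides: right-hand side less left-hand side; the level B3LYP-D3(BJ)/def2-SVP and the gas phase are common to the four reaction energies; each free energy is that of ideal gases at 1 atm and 298.15 K; one molecule ends as two in both reactions: translation and rotation are gained at the cost of vibration, a gain of entropy that the free energy counts and the electronic energy does not.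

In electronic energy the 1,3-dioxolan-2-yl member shows a reaction energy of -23.7 kcal/mol, the propyl member one of -21.2 kcal/mol; the two differ by 2.5 kcal/mol, with the 1,3-dioxolan-2-yl member the lower.

In free energy, -36.0 kcal/mol is computed as the reaction energy of the 1,3-dioxolan-2-yl member, -33.4 kcal/mol as that of the propyl member, so that the 1,3-dioxolan-2-yl member lies 2.6 kcal/mol lower.

Subtracting the 1,3-dioxolan-2-yl member's reaction energy from the propyl member's gives the energy of a formal exchange: the propyl member's reaction forwards, the 1,3-dioxolan-2-yl member's backwards.

As the kind of energy changes, the 1,3-dioxolan-2-yl member's reaction energy shifts by -12.3 kcal/mol, the propyl member's by -12.2 kcal/mol; that takes the difference from +2.5 kcal/mol to +2.6 kcal/mol: a change of 0.1 kcal/mol.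

For this class the count runs over 135 pairs, which draw on 108 reactions: a pair's difference changes by a median of 0.4 kcal/mol, against 12.5 kcal/mol for a reaction energy alone, both as sizes; in eight pairs out of ten the change is 0.7 kcal/mol or less; 63 pairs can be ranked in electronic energy, and in free energy the ranking is unchanged in 48, reversed in none and lost, as too close, in 15; this pair is one of the pairs counted for the class.

In the case of one more pair from this class, take the difference in free energy to be its value in electronic energy: within 0.7 kcal/mol of that value eight times out of ten; in 48 of the 63 ranked pairs the lower member stays the same; single reaction energies are shifted at least twice as much, 12.5 kcal/mol against 0.4 kcal/mol in the median; the counts compare one setting with the other and give no verdict on the harmonic treatment.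

This pair: a change of 0.1 kcal/mol in the difference, within the 0.7 kcal/mol that covers eight pairs in ten; in electronic energy as in free energy, the lower reaction energy belongs to the 1,3-dioxolan-2-yl member.

How often such an estimate holds was counted on some computed cases of the class; for further cases it may hold less often.

B3LYP-D3(BJ)/def2-SVP puts the electronic reaction energies too high: on the same geometries ωB97M-V/def2-TZVP gives -35.3 kcal/mol for the 1,3-dioxolan-2-yl member and -32.1 kcal/mol for the propyl member.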